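What could the forecaster see, and what was hidden from it? It saw the two drawn structures, the reactant `C[CH:6](C)[C:3](=O)/[CH:9]=[CH:8]/N` and the product `C[CH:6](C)[C@H:8](N)[CH:9]=[C:3]=O`, the bonds that change, the level and the medium. It saw no number of the calculation.

What do the drawings say by themselves? In the reactant C6 is bonded to C3, the carbonyl carbon. In the product C6 is bonded to C8, the carbon that bears the amino group. C6-C3 breaks and C6-C8 forms. C3, C9 and C8 make a chain of three carbons, so with C6 the reacting atoms form a ring of four.

How did the forecaster get from there to its guesses? The forecaster reasoned that an alkyl carbon has only one orbital to offer to its old and its new partner. It expected a costly shift for that reason, with both partial bonds stretched at the transition state. The forecaster thought that the amino group would help somewhat by leaving C8 partly positive. It pictured C6 departing with some carbanionic character, which should draw it toward C8. The forecaster judged that the product would be the less stable side. It therefore guessed that the forming bond would be slightly shorter than the breaking one. Its guess for the position of the transition state was central.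

What has to be known before anything else? How long the two partial bonds are. The calculation gives lengths of 2.27 Å for C6-C8 and 2.17 Å for C6-C3 at the transition state. The guess that the forming bond would be slightly shorter than the breaking one does not hold. The next question is what these lengths mean in bonding terms, and for that a convention is needed: charges are IAO charges and bond orders are Wiberg bond orders in the IAO basis, at B3LYP-D3(BJ)/def2-SVP on the data set's geometries. At the saddle point the calculation gives a bond order of 0.33 for C6-C8 at the transition state and a bond order of 0.37 for C6-C3. On how much of its change each has made: C6-C8 stands at 34% of its change in bond order, and C6-C3 stands at 62% of its change in bond order. For the pair, the two forming and breaking bonds have made 48% of their change in bond order on average. What of the three-carbon chain? There the calculation gives a bond order of 1.52 for C3-C9 and a bond order of 1.11 for C9-C8. Where does the charge sit? The calculation gives a charge of -0.22 e on C6, a charge of 0.37 e on C3 and a charge of 0.11 e on C8.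

How high is the barrier, and by what convention is it stated? On the convention: what follows is electronic energy at B3LYP-D3/TZVP in the gas phase wherever nothing else is named, with each barrier counted from the reactant as the data set optimised it on its own. The energies are the RGD1 data set's own, at B3LYP-D3/TZVP; the set assigned the saddle point to this reaction with a trained classifier and reports no path followed from it at a DFT level; bond orders and charges are ours, at B3LYP-D3(BJ)/def2-SVP on the data set's geometries. The calculation gives a 73.4 kcal/mol barrier in electronic energy at B3LYP-D3/TZVP in the gas phase (above the reactant as the data set optimised it on its own). For the two sides it gives a reaction energy of 17.7 kcal/mol in electronic energy at B3LYP-D3/TZVP in the gas phase (between the molecules of the two sides, each as the data set optimised it on its own). For the way back it gives a 55.7 kcal/mol reverse barrier in electronic energy at B3LYP-D3/TZVP in the gas phase (above the product as the data set optimised it on its own).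

What became of each guess? On the forming bond: the blind forecast of 2.15 Å for C6-C8 at the transition state came out 0.12 Å too short, which counts as a hit. On the breaking bond: the forecast of 2.20 Å for C6-C3 came out 0.03 Å too long, which counts as a hit. On the position of the saddle point: the blind forecast that the transition state would be central holds: the saddle point is central. On the height: the blind forecast of 47.0 kcal/mol for the barrier in electronic energy at B3LYP-D3/TZVP in the gas phase (above the reactant as the data set optimised it on its own) came out 26.4 kcal/mol too low.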